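I start from the step itself: `CN(C)C(=O)[C@@]1(C)C[C@H:2]2[CH:4]=[CH:9][C@@H:1]1[N:5]=[N:6]2>>CN(C)C(=O)[C@@]1(C)C[CH:2]=[CH:4][CH:9]=[CH:1]1.[N:6]#[N:5]`. C2-N6 breaks. N5-C1 breaks. That is all the drawing asks of the sigma framework. The rest is a reshuffle of the remaining bonds. C2-C4 rises to a double bond. C1-C9 rises to a double bond. C9-C4 drops to a single bond. N6-N5 rises to a triple bond. The dimethylamide group and a methyl group sit on the unlabelled ring carbon bonded to C1, and neither group takes part in the bond changes. The carbon ring becomes `CN(C)C(=O)[C@]1(C)C=CC=CC1`, and N5 and N6 leave as `N#N`.

As drawn, from left to right, this step is a retro-Diels-Alder loss of dinitrogen from the bicyclic adduct of an azine and an alkene.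

Now my questions. How high is the saddle point? How much does that height depend on the kind of energy I quote? And where do I start counting?

I fix my convention now: barriers are counted from the reactant at its lowest located minimum; unless something else is named they are given in electronic energy, in the gas phase, at ωB97M-V/def2-TZVP//B3LYP-D3(BJ)/def2-SVP. I begin with the bare electronic energy. The calculation finds a 12.8 kcal/mol barrier in electronic energy above the reactant at its lowest located minimum at ωB97M-V/def2-TZVP//B3LYP-D3(BJ)/def2-SVP in the gas phase.

I add the zero-point energy and arrive at an 11.0 kcal/mol barrier in electronic energy with zero-point energy above the reactant at its lowest located minimum at ωB97M-V/def2-TZVP//B3LYP-D3(BJ)/def2-SVP in the gas phase. Thermal terms come next, and I write down an 11.2 kcal/mol barrier in enthalpy above the reactant at its lowest located minimum at ωB97M-V/def2-TZVP//B3LYP-D3(BJ)/def2-SVP in the gas phase.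

Free energy is the next kind to take. Here I have a 10.6 kcal/mol barrier in free energy (harmonic, 1 atm) above the reactant at its lowest located minimum at ωB97M-V/def2-TZVP//B3LYP-D3(BJ)/def2-SVP in the gas phase. Going from electronic energy to free energy (harmonic, 1 atm) at B3LYP-D3(BJ)/def2-SVP in the gas phase lowers the barrier, counted from the reactant at its lowest located minimum, by 2.2 kcal/mol.

The vibrations can be handled another way. The treatment of low modes after Grimme gives each vibration an entropy between that of a harmonic oscillator and that of a free rotor, closer to the rotor the softer the vibration, and it keeps zero-point energy and enthalpy harmonic. With that treatment I note a 10.8 kcal/mol barrier in free energy (low modes after Grimme, 1 atm) above the reactant at its lowest located minimum at ωB97M-V/def2-TZVP//B3LYP-D3(BJ)/def2-SVP in the gas phase.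

Now I change the standard state. The harmonic treatment gives a 10.6 kcal/mol barrier in free energy (harmonic, 1 M) above the reactant at its lowest located minimum at ωB97M-V/def2-TZVP//B3LYP-D3(BJ)/def2-SVP in the gas phase. The Grimme treatment gives a 10.8 kcal/mol barrier in free energy (low modes after Grimme, 1 M) above the reactant at its lowest located minimum at ωB97M-V/def2-TZVP//B3LYP-D3(BJ)/def2-SVP in the gas phase.

That leaves the starting point. This step has one reactant molecule. Every barrier so far counts from that reactant at its lowest located minimum. The minimum at the reactant end of the path is a starting point of its own. Counted from there, I have a 10.1 kcal/mol barrier in electronic energy above the minimum at the reactant end of the path at ωB97M-V/def2-TZVP//B3LYP-D3(BJ)/def2-SVP in the gas phase.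

Last, I look at where the step leads. The step has a reaction energy in electronic energy between the minima at the two ends of the path at B3LYP-D3(BJ)/def2-SVP in the gas phase that comes to -38.2 kcal/mol. It also has a reaction energy in electronic energy between the minima at the two ends of the path at ωB97M-V/def2-TZVP//B3LYP-D3(BJ)/def2-SVP in the gas phase that comes to -41.0 kcal/mol.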